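At the saddle point of `Br/[CH:5]=[CH:8]/[CH:3]=[CH2:7].O=C1C=C(Br)C(=O)[CH:6]=[CH:4]1>>O=C1C=C(Br)C(=O)[C@H:6]2[C@H:5](Br)[CH:8]=[CH:3][CH2:7][C@@H:4]12`, the ring of reacting atoms holds six atoms: C3, C8, C5, C6, C4 and C7. As drawn, from left to right, this step is a Diels-Alder reaction. On the left stand an open chain of four carbons, with bromine on its end carbon C5 and a methylene end at C7, and a six-membered ring with two carbonyl groups. One ring double bond of that ring carries a bromine; the other, C4-C6, carries none. Two bonds form: C7-C4 forms at the methylene end of the chain and C5-C6 forms at its bromine-bearing end. C3-C8 rises to a double bond; C7-C3, C8-C5 and C4-C6 each drop to a single bond. The product holds a new six-membered ring that shares C4 and C6 with the old one. The transition state is exo.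

The saddle point and the minima on both sides were optimised at B3LYP-D3(BJ)/def2-SVP; each other level here is a single point on those geometries. How high is the barrier at the level of the geometry? What do the two single-point levels give for this saddle point, and how far does each stand from the geometry's own number?

What follows is electronic energy at B3LYP-D3(BJ)/def2-SVP in the gas phase wherever nothing else is named, with each barrier counted from the separated molecules. The step has a barrier of 9.6 kcal/mol in electronic energy above the separated molecules at B3LYP-D3(BJ)/def2-SVP in the gas phase. The next single point gives a barrier of 10.6 kcal/mol in electronic energy above the separated molecules at PBE0-D3(BJ)/def2-TZVP//B3LYP-D3(BJ)/def2-SVP in the gas phase. The remaining single point gives a barrier of 14.7 kcal/mol in electronic energy above the separated molecules at ωB97X-D/def2-SVP//B3LYP-D3(BJ)/def2-SVP in the gas phase.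

Now the two ends of the step. The drawn reaction has a reaction energy of -45.0 kcal/mol in electronic energy between the separate, relaxed molecules of the two sides at B3LYP-D3(BJ)/def2-SVP in the gas phase. The next single point gives a reaction energy of -48.0 kcal/mol in electronic energy between the separate, relaxed molecules of the two sides at PBE0-D3(BJ)/def2-TZVP//B3LYP-D3(BJ)/def2-SVP in the gas phase. The remaining single point gives a reaction energy of -52.3 kcal/mol in electronic energy between the separate, relaxed molecules of the two sides at ωB97X-D/def2-SVP//B3LYP-D3(BJ)/def2-SVP in the gas phase.

Back at the saddle point, the levels can now be taken in turn. For the triple-zeta single point, from B3LYP-D3(BJ)/def2-SVP to PBE0-D3(BJ)/def2-TZVP//B3LYP-D3(BJ)/def2-SVP the barrier, counted from the separated molecules, moves by 1.0 kcal/mol, which counts as about the same; both barriers are in electronic energy in the gas phase. For the single point in the geometry's own basis set, from B3LYP-D3(BJ)/def2-SVP to ωB97X-D/def2-SVP//B3LYP-D3(BJ)/def2-SVP the barrier, counted from the separated molecules, rises by 5.1 kcal/mol; both barriers are in electronic energy in the gas phase.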